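Case A, `[C:3]([NH:8][c:1]1[cH:4]c(C(F)(F)F)ccc1Cl)(=[O:2])[CH2:7][N:6]1CCC(CC1)Cn1c(nc2c1cccc2)C`, begins at a benzimidazole ring carrying a methyl group; a ring nitrogen of it holds a methylene link to a piperidine, whose nitrogen N6 bears the methylene C7, and C7 bears the carbonyl carbon C3, which meets N8. The origin of the energies and geometries is the neural network potential OrbMol v2. Case B, `[NH:12]([C:9]([C@H:15]1[N:14](S(c2c3ncccc3ccc2)(=O)=O)CCC1)=[O:10])[c:13]1c(ncc[c:16]1C)C`, begins at a quinoline, whose sulfonyl group joins N14 of a pyrrolidine; C15 of that ring bears the carbonyl carbon C9, which meets N12. Alike in both, the amide nitrogen holds a hydrogen and an aromatic ring carbon, and a single carbon separates the carbonyl carbon from a ring nitrogen. Each shows a rotation about the carbon-nitrogen bond of an N-aryl amide. The surroundings differ: C7 stands in an open chain and C15 in a ring, C1 has a chlorine-bearing neighbour on a benzene ring, and C13 sits between methyl-bearing carbons on a pyridine ring.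

Case A comes first. C3-N8 of case A moves from 1.37 Å through 1.44 Å at the saddle point to 1.37 Å. Before the turn C1 of case A stands on the side of O2, and after the turn H8 does. At the saddle point the torsion O2-C3-N8-H8 of case A comes to 96°; it is about 180° before the turn and about -5° after the turn. At the saddle point both groups on N8 of case A lean away from O2, one on each face of the carbonyl plane. The angle sum at N8 of case A reads about 350° at the saddle point, against 360° before the turn and 359° after the turn. A turn about N8-C1 of case A comes with the motion, and before the turn the departure from flat about N8-C1 of case A is about 10°, at the transition state about 45°, after the turn about 75°. The distance H8···N6 of case A goes from 2.1 Å before the turn to 3.2 Å at the saddle point and to 4.0 Å after the turn. Counting starts at the starting minimum, with gas-phase electronic energy. The turn demands a climb of 13.1 kcal/mol to the saddle point for case A. Each barrier comes from one starting conformer only. The second minimum of case A sits 4.5 kcal/mol above the first, leaving a barrier of 8.6 kcal/mol for the way back of case A. One way over the top was found per molecule, and others may exist.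

Case B follows the same order. C9-N12 of case B moves from 1.36 Å through 1.44 Å at the transition state to 1.37 Å. C13 and H12 of case B trade places: C13 is on the side of O10 before the turn, H12 after the turn. Before the turn the torsion angle O10-C9-N12-C13 of case B is about -10°, at the transition state -74°, after the turn about 175°. OrbMol v2 was fitted to ωB97M-V with def2-TZVPD. At the transition state C13 and H12 of case B straddle the carbonyl plane and lean toward O10. The total of the bond angles around N12 of case B moves from 360° through about 340° at the saddle point to 359°. The group joined through C13-N12 of case B turns as well, and the twist about C13-N12 (zero when flat) of case B goes from about 50° before the turn to about 25° in the transition structure and to about 75° after the turn. C9-C15 of case B turns as well on the way. C9-C15 of case B moves from 1.52 Å through 1.53 Å at the saddle to 1.53 Å. Before the turn H12···N14 of case B is 2.2 Å, at the saddle point 3.4 Å, after the turn 3.9 Å. This path requires a climb of 19.6 kcal/mol to the saddle point for case B. The second minimum of case B sits 4.1 kcal/mol above the first, with 15.5 kcal/mol for the reverse step of case B completing the account.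

The barrier of case B is 6.5 kcal/mol higher than that of case A. The benzimidazole and the quinoline stand at the ends of their chains, with a piperidine in one and a sulfonyl group in the other. These molecules differ in more than the groups next to the axis.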